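Question: in the step `C/[C:2](O)=[CH:7]/[N:4]=[CH:6]/N>>C[C:2]1(O)[CH:7]=[N:4][CH:6]1N`, which bonds change between which atoms, and what barrier does the step have? C2 bears a methyl group and a hydroxyl group, C6 bears an amino group and one hydrogen, C7 bears one hydrogen, and N4 is the chain atom between C7 and C6. A class here gathers steps in which the same bonds change; in this step a carbon-carbon bond forms, a carbon-nitrogen single bond becomes a double bond, a carbon-carbon double bond becomes a single bond and a carbon-nitrogen double bond becomes a single bond; its fellow members are steps that start from one molecule, from a public data set, recomputed here. Of a structure only the changing bonds, and which of them have an atom in common, decide on membership; 10 non-hydrogen atoms is the largest member's size. The reactant is an uncharged open chain of C2, C7, N4 and C6, with C2-C7 and C6-N4 drawn as double bonds and C7-N4 drawn as a single bond. The outer atoms of this chain, C2 and C6, become joined: C2-C6 forms. C2-C7 drops to a single bond, C7-N4 rises to a double bond, and C6-N4 drops to a single bond. New in the product is a ring of C2, C7, N4 and C6, closed by C2-C6. C2 now bears the methyl group, the hydroxyl group, C7 and C6 through four single bonds, C6 now bears the amino group, one hydrogen, N4 and C2, and the one double bond of the ring joins C7 to N4. In this class one molecule passes through the saddle point; its barriers here are measured from the minimum at the reactant end of the path, at B3LYP-D3(BJ)/def2-SVP, gas phase, on that level's own geometries and harmonic frequencies. The zero-point energy is the vibrational energy left at absolute zero; the saddle point's share less the starting point's is added to the electronic barrier. A correction of -1.0 kcal/mol leads from this step's barrier of 48.1 kcal/mol in electronic energy to 47.1 kcal/mol with zero-point energy. Four in five of 190 counted steps of the class show a correction from -1.7 kcal/mol to -0.4 kcal/mol, median -0.9 kcal/mol; this step's correction lies inside that range. On a further step of the class take 0.9 kcal/mol off the electronic barrier and keep a margin of 0.8 kcal/mol: that held in at least four of five counted steps. The rule's answer for this step is 47.2 kcal/mol, the calculated barrier 47.1 kcal/mol; they part by 0.1 kcal/mol: inside the margin.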